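What does the step `C#[C:7][O:9][C:3](=O)[O:8]C>>C#[C:7][O:8]C.O=[C:3]=[O:9]` do to its bonds, and how high is its barrier? The reactant is ethynyl methyl carbonate. Its carbonyl carbon C3 carries one doubly bonded oxygen and two singly bonded oxygens, O8 and O9. O8 bears a methyl group. O9 bears the ethynyl group through C7, the inner carbon of a carbon-carbon triple bond, and the outer carbon of that triple bond holds one hydrogen. This step is classed by the bonds that change in it: a carbon-oxygen bond forms, two carbon-oxygen bonds break and a carbon-oxygen single bond becomes a double bond; the other members are steps that start from one molecule, taken from two public data sets and computed anew, that share this pattern. In the steps of one class the same bonds change and the same ones share an atom; the members have at most 10 non-hydrogen atoms.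

The step starts from one molecule and ends in two, methoxyethyne and carbon dioxide. The reacting atoms are C3, C7, O8 and O9, and none of the four bears a hydrogen. O9-C7 breaks, and C3-O8 breaks. O8-C7 forms, and C3-O9 rises to a double bond. What is new in the products stands at the two carbons: C7 now bears O8 with its methyl group in place of O9, and C3 now bears two doubly bonded oxygens, O9 and the carbonyl oxygen of the reactant. At the saddle point the reacting atoms form a ring of four atoms.

The two barriers are taken from the minimum at the reactant end of the path; one level serves throughout, B3LYP-D3(BJ)/def2-SVP, for geometries and harmonic frequencies too; free energies are for an ideal gas at 1 atm, 298.15 K; in this class one molecule passes through the saddle point. A Gibbs free energy of activation adds to the electronic barrier the changes in zero-point energy, thermal enthalpy and, times minus the temperature, entropy. For this step the calculation gives 61.4 kcal/mol in electronic energy and 59.5 kcal/mol in free energy: its correction is -1.9 kcal/mol. Among 110 steps of this class the correction runs from -3.4 kcal/mol to -0.9 kcal/mol in four cases of five, with -2.1 kcal/mol as its median; the step told here lies inside that range. For a further step of the class: its electronic barrier less 2.1 kcal/mol, margin 1.3 kcal/mol: enough in at least four of five counted steps. Here: 61.4 kcal/mol less 2.1 kcal/mol leaves 59.3 kcal/mol, against 59.5 kcal/mol computed: 0.2 kcal/mol apart, inside the margin.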